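`Br[C:4]#[N+:2][O-:3].CC(C)/[CH:9]=[CH:1]/[N+](=O)[O-]`

Which bonds change in the step drawn below, what barrier does the calculation give for it, and where does this step stand among others of its class?

A bromine atom sits on C4 of the nitrile oxide `Br[C:4]#[N+:2][O-:3]`, and a nitro group and an isopropyl group sit on the two alkene carbons of `CC(C)/[CH:9]=[CH:1]/[N+](=O)[O-]`, the nitro group on C1 and the isopropyl group on C9. The reaction as drawn is `Br[C:4]#[N+:2][O-:3].CC(C)/[CH:9]=[CH:1]/[N+](=O)[O-]>>CC(C)[C@@H:9]1[O:3][N:2]=[C:4](Br)[C@H:1]1[N+](=O)[O-]`. The step drawn here, read from left to right, is a 1,3-dipolar cycloaddition of a nitrile oxide to an alkene.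

In the nitrile oxide, C4 carries the bromine and a triple bond to N2; N2 carries the formal positive charge, and O3, bonded to N2, the formal negative charge. In the alkene, C1 and C9 share the double bond, and each carries one hydrogen besides its group; the two groups are drawn trans across C1-C9. Two bonds form between the molecules: C4-C1 is a new bond joining the bromine-bearing carbon to the nitro-bearing carbon, and O3-C9 is a new bond joining the oxygen of the nitrile oxide to the isopropyl-bearing carbon. C1-C9 drops to a single bond. The triple bond C4-N2 becomes a double bond. The product `CC(C)[C@@H:9]1[O:3][N:2]=[C:4](Br)[C@H:1]1[N+](=O)[O-]` holds a new five-membered ring in the order O3, N2, C4, C1, C9. C4 now bears bromine and a double bond to N2, C1 bears the nitro group and one hydrogen, C9 bears the isopropyl group, one hydrogen and O3, and the formal charges on N2 and O3 are gone. Both C1 and C9 are drawn as defined stereocentres in the product.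

Electronic energies in the gas phase, barriers from the separated molecules; both levels on geometries from B3LYP-D3(BJ)/def2-SVP. This step's barrier reads 4.6 kcal/mol at B3LYP-D3(BJ)/def2-SVP and 7.2 kcal/mol at B3LYP-D3(BJ)/def2-TZVP, a move by +2.6 kcal/mol. In its class, 1,453 steps computed alike, the same change comes to +2.9 kcal/mol in the median and to between +2.1 kcal/mol and +4.0 kcal/mol in eight of ten: this step lies inside that span. For a next step of this class computed alike: add the class's median to the barrier at B3LYP-D3(BJ)/def2-SVP and allow for 1.1 kcal/mol: so near the sum came to the barrier at B3LYP-D3(BJ)/def2-TZVP in eight of ten or more of these steps. This step's own sum, 7.5 kcal/mol, misses its barrier at B3LYP-D3(BJ)/def2-TZVP by 0.3 kcal/mol: within the allowance.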